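`C[C:2]1([OH:7])C(O)[CH2:3]1.N[CH:4]=[O:6]`

Look at the two structures with nothing but your eyes. The forecaster pictured a ring of six reacting atoms, C2, C3, C4, O6, H7 and O7, through which everything would pass in one sweep. What has to happen can be read from the drawing. The three-membered ring of `C[C:2]1([OH:7])[CH2:3]C1O` opens as C3-C2 breaks. C4-C3 forms to the carbonyl carbon of `N[CH:4]=[O:6]`. The hydroxyl hydrogen changes oxygens: O7-H7 breaks and O6-H7 forms. The C4-O6 double bond drops to a single bond, and C2 ends as a ketone carbon in `CC(=O)C(O)CC(N)O`.

How high did the forecaster think the climb would be? The forecaster reasoned that opening the small ring and making a strong carbonyl group at C2 would push the reaction forward. It thought that the amino group on C4 would make that carbon a reluctant target for C3, while the forecaster judged that the same group would make O6 a willing taker of the proton. The forecaster argued that a sigma bond has to be cut and that negative charge gathering on C3 would find poor support. A high barrier was therefore expected, pulled down somewhat by the energy that the forecaster thought the ring opening would release.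

And the geometry? The forecaster expected the ring bond to be stretched past a normal single bond yet still partly intact. The proton was expected to lie roughly midway between the two oxygens. The forecaster reasoned that the energy release and the cost of cutting a sigma bond would balance, so it expected a central transition state.

Now to the calculation, and names come before numbers: partner A is `C[C:2]1([OH:7])[CH2:3]C1O`, which bears C2, C3, H7 and O7, and partner B is `N[CH:4]=[O:6]`, which bears C4 and O6. Start with the ring bond. The calculation gives a C3-C2 distance of 1.52 Å at the reactant end of the path and a C3-C2 distance of 1.90 Å at the transition state. On this length, the forecast of 2.10 Å for C3-C2 came out 0.20 Å too long. Next, where does the proton sit? For its old bond the calculation gives an O7-H7 distance of 0.98 Å at the reactant end of the path and an O7-H7 distance of 1.35 Å at the transition state. On this length, the forecast of 1.20 Å for O7-H7 came out 0.15 Å too short, which counts as a hit. For the two new bonds you find a C4-C3 distance of 2.23 Å and an O6-H7 distance of 1.08 Å.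

How far have the bonds come? A word on terms: the bond orders are of Wiberg's kind, in the IAO basis and the charges are IAO charges, at B3LYP-D3(BJ)/def2-SVP. By that count, C3-C2 has covered 51% of the way to its product bond order at the transition state, and O7-H7 has covered 62% of the way to its product bond order. For the forming pair, C4-C3 has covered 38% of the way to its product bond order, and O6-H7 has covered 67% of the way to its product bond order. On average the four forming and breaking bonds stand at 54% of their change in bond order. On the position of the saddle point, the blind forecast that the transition state would be central holds: this is a central transition state.

That leaves the height. For the energies, the level is ωB97M-V/def2-TZVP//B3LYP-D3(BJ)/def2-SVP in the gas phase and the energies are given in electronic energy, unless something else is named; a barrier is counted from the separated molecules. You may ask what bending the molecules costs: the 73.0 kcal/mol of electronic energy to distort partner A, the 15.9 kcal/mol of electronic energy to distort partner B and the electronic interaction energy of -63.7 kcal/mol between them add up to the barrier of 25.2 kcal/mol in electronic energy above the separated molecules at B3LYP-D3(BJ)/def2-SVP in the gas phase. With the energy refined, the calculation gives a barrier of 32.3 kcal/mol in electronic energy above the separated molecules at ωB97M-V/def2-TZVP//B3LYP-D3(BJ)/def2-SVP in the gas phase. On the barrier, the blind forecast of 39.0 kcal/mol for the barrier in electronic energy above the separated molecules at ωB97M-V/def2-TZVP//B3LYP-D3(BJ)/def2-SVP in the gas phase came out 6.7 kcal/mol too high.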